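Drawn structures first: `C(=[N:5]/[CH2:6]c1c(cccc1)F)(/S)N1CCC(CC1)c1c[nH]cn1.O=C1c2c(cccc2)C(=O)[N:3]1[O:4]>>Fc1c([CH:6]/[N:5]=C(/N2CCC(c3c[nH]cn3)CC2)S)cccc1.C1(=O)c2c(C(=O)[N:3]1[OH:4])cccc2`.

Read left to right, the step is a hydrogen atom transfer to the phthalimide N-oxyl radical.

On the left, C6 sits between N5 and a fluorophenyl ring, with the fluorine ortho to C6, and H6 is one of the two hydrogens on C6. N5 is double-bonded to a carbon that carries a sulfur and the nitrogen of a piperidine ring. That ring has an imidazole on the carbon opposite its nitrogen. The partner is a phthalimide with O4 on N3 as the radical centre, and N3 sits between two carbonyl groups. On the right, O4 carries the former H6 and C6 keeps one hydrogen. H6-O4 forms and C6-H6 breaks.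

The forecaster was given the drawings, the changing bonds, the method and the questions, but no number. The forecaster reasoned that the two carbonyl groups should draw electron density from N3 and make the oxyl electrophilic. The new oxygen-hydrogen bond should be fairly strong for its type. The C6-H6 bond should be unusually weak. The radical left on the substrate should spread into the fluorophenyl ring and across N5, with support from the ring amine nitrogen and the sulfur. Positive charge should be able to build up on the substrate at the transition state, which would suit the polar demand of the oxyl. The forecaster concluded that this extra stabilisation should bring the electronic barrier down. Loss of the stretching zero-point energy should lower the free energy barrier further, and a small entropy penalty should raise it slightly. For the two lengths, the forecaster expected a slightly early transition state from an exergonic step. The forecaster reasoned that the short oxygen-hydrogen bond should keep the two distances close.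

Energies now: gas-phase free energy (low modes after Grimme, at 298 K and 1 atm) is meant, measured from the complex of the two partners. The origin of both geometries and energies is a neural network potential named OrbMol v2. The potential aims to copy ωB97M-V with def2-TZVPD. A small network taught on like steps at the potential's target DFT level adjusted the electronic energies and left the geometries unchanged.

For this hydrogen transfer the calculation shows a barrier that comes to 10.2 kcal/mol. The blind guess of 10.0 kcal/mol for the barrier lies 0.2 kcal/mol under the calculated value. The step as a whole comes with a reaction energy of -10.5 kcal/mol between the two end minima, where the products remain together as one complex. Just one starting conformer and arrangement of the partners was followed.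

Then the geometry, beginning with two neighbouring bonds. On the substrate side the optimised structures have C6-N5 of length 1.44 Å in the path's first minimum, C6-N5 at 1.40 Å in the transition state and C6-N5 at 1.35 Å at the product end of the path. On the oxyl side come N3-O4 at 1.25 Å at the reactant end, N3-O4 at 1.31 Å in the transition structure and N3-O4 at 1.36 Å at the product end of the path.

Now the new bond to oxygen. The product has H6-O4 of length 0.98 Å at the path's product end. The saddle point has H6-O4 at 1.40 Å. The forecast of 1.24 Å for H6-O4 is 0.16 Å shorter than the calculated value.

Last, the bond that goes. The reactant has C6-H6 of length 1.10 Å at the path's start, and the saddle point has C6-H6 measuring 1.23 Å at the saddle point. The forecast of 1.27 Å for C6-H6 is 0.04 Å longer than the calculated value. The saddle point lies below the separated partners. Thermal terms were taken from the uncorrected potential.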